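`CO[c:5]1c(=O)o[cH:4][cH:1][cH:6]1.CS[C:9]#[CH:7]>>CO[C@@:5]12C(=O)O[C@@H:4]([CH:1]=[CH:6]1)[C:9](SC)=[CH:7]2`

`CO[c:5]1c(=O)o[cH:4][cH:1][cH:6]1.FC(F)(F)[C:9]#[CH:7]>>CO[C@@:5]12C(=O)O[C@@H:4]([CH:1]=[CH:6]1)[C:9](C(F)(F)F)=[CH:7]2`

Each of the two reactions drawn here, read from left to right, is a Diels-Alder reaction of a 2-pyrone with an alkyne.

In the methylthio member and the trifluoromethyl member alike, the pyrone is the same molecule: a six-membered lactone ring with a methoxy group on C5, which stands next to the carbonyl carbon. The ring oxygen links the carbonyl carbon to C4, and the ring runs on from C4 through C1 and C6 back to C5, so C5-C6 and C1-C4 are the two ring double bonds of the diene as drawn. C4 and C5 are the ends of the diene. The partner in each member is a terminal alkyne, with a hydrogen on C7 and the varied group on C9. Two bonds form, C5-C7 and C4-C9, and none breaks. C5-C6 drops to a single bond, C1-C4 drops to a single bond, and C6-C1 rises to a double bond. C7-C9, a triple bond in the alkyne, drops to a double bond in the product. The one group that differs sits directly on C9, an atom that gains a bond: a methylthio group in the methylthio member, a trifluoromethyl group in the trifluoromethyl member. Each product is a bridged bicyclic lactone with C4 and C5 as bridgeheads. Three bridges link them: the carbonyl carbon and oxygen of the lactone, C1 and C6, and C7 and C9. The methoxy group stays on C5, and the varied group stays on C9, now a carbon of a double bond.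

All barriers here are electronic energies in the gas phase; no structure is optimised anew for either level: the geometries are those of B3LYP-D3(BJ)/def2-SVP; which barrier is the lower is said only for gaps over 1.0 kcal/mol; the zero of both barriers is the separated molecules. At B3LYP/def2-SVP one finds a barrier of 24.5 kcal/mol for the methylthio member and of 21.4 kcal/mol for the trifluoromethyl member; between the two lies a gap of 3.1 kcal/mol, the trifluoromethyl member being the lower. The barriers at B3LYP-D3(BJ)/def2-SVP are 14.9 kcal/mol for the methylthio member and 12.5 kcal/mol for the trifluoromethyl member; the trifluoromethyl member's is the lower by 2.4 kcal/mol. The change from B3LYP/def2-SVP to B3LYP-D3(BJ)/def2-SVP moves the methylthio member's barrier by -9.6 kcal/mol and the trifluoromethyl member's by -8.9 kcal/mol: the gap (the trifluoromethyl member's barrier less the methylthio member's) goes from -3.1 kcal/mol to -2.4 kcal/mol and so moves by 0.7 kcal/mol. Taking the counted pairs of the class together, 533 pairs of 315 reactions, 9.3 kcal/mol is the median size of a barrier's move and 0.9 kcal/mol that of a gap's; eight of ten gaps move by 2.0 kcal/mol or less; 329 of the pairs have a gap that is called at B3LYP/def2-SVP: at B3LYP-D3(BJ)/def2-SVP the order is kept in 238 of these, turned round in 6 and too close to call in 85; this pair is one of those counted. For a further pair of this class, the gap at B3LYP-D3(BJ)/def2-SVP is usually found within 2.0 kcal/mol of the gap at B3LYP/def2-SVP; a barrier by itself moves by 9.3 kcal/mol in the median, at least twice as far as a gap (0.9 kcal/mol); the 2.0 kcal/mol comes from the spread of the gaps' moves and says nothing of the error of either level. The gap of this pair moves by 0.7 kcal/mol, which lies within the 2.0 kcal/mol that covers eight cases of ten; the pair's order holds: the trifluoromethyl member has the lower barrier at B3LYP/def2-SVP and at B3LYP-D3(BJ)/def2-SVP.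

How often such an estimate holds was counted on some computed cases of the class; for further cases it may hold less often.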